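Question: how does the computed barrier of the step `[H]/N=[C:7](/C)[NH:6]C[N:4]=[O:5]>>[H]/N=[C:7](/C)[O:5][N:4]1C[NH:6]1` differ among the levels at which it was evaluated?

Answer. Start from the drawn structures. In the reactant `[H]/N=[C:7](/C)[NH:6]C[N:4]=[O:5]`, C7 carries a methyl group, an imine nitrogen with its hydrogen, and the amine nitrogen N6. N6 bears one hydrogen and is joined through a methylene group to N4, which is doubly bonded to the terminal oxygen O5. In the product `[H]/N=[C:7](/C)[O:5][N:4]1C[NH:6]1`, C7 keeps its methyl group and its imine nitrogen but is now attached to O5, while N4, the methylene carbon and N6 make up a ring of three atoms. Reading one structure against the other, N6-C7 breaks, C7-O5 forms, N6-N4 forms, and N4-O5 drops to a single bond. The imidoyl carbon thus passes from nitrogen to oxygen while the small ring closes. At the saddle point the reacting atoms N4, O5, C7 and N6 form a ring of four atoms.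

How high is the barrier of such a step, and by how much does the number differ between the levels? For the convention, the level is B3LYP-D3(BJ)/def2-SVP in the gas phase and the energies are given in electronic energy, unless something else is named; a barrier is counted from the minimum at the reactant end of the path. The saddle point and the minima on both sides were optimised there, and each further level is a single point on those geometries.

The shifts come before the barriers. For the same level without its dispersion term, set against B3LYP-D3(BJ)/def2-SVP, B3LYP/def2-SVP//B3LYP-D3(BJ)/def2-SVP moves the barrier, counted from the minimum at the reactant end of the path, by 0.5 kcal/mol, which counts as about the same, both in electronic energy in the gas phase. For the remaining level, set against B3LYP-D3(BJ)/def2-SVP, ωB97M-V/def2-TZVP//B3LYP-D3(BJ)/def2-SVP lowers the barrier, counted from the minimum at the reactant end of the path, by 1.7 kcal/mol, both in electronic energy in the gas phase.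

Now the barriers themselves: on the geometries optimised at B3LYP-D3(BJ)/def2-SVP, the saddle point's and those of the minima on both sides, the barrier in electronic energy above the minimum at the reactant end of the path in the gas phase comes to 74.9 kcal/mol at B3LYP-D3(BJ)/def2-SVP, 75.5 kcal/mol at B3LYP/def2-SVP and 73.2 kcal/mol at ωB97M-V/def2-TZVP.

What separates the two ends of the path? The geometry's own level yields a reaction energy of 23.9 kcal/mol in electronic energy between the minima at the two ends of the path at B3LYP-D3(BJ)/def2-SVP in the gas phase. Next stands a reaction energy of 22.7 kcal/mol in electronic energy between the minima at the two ends of the path at B3LYP/def2-SVP//B3LYP-D3(BJ)/def2-SVP in the gas phase. The third evaluation has a reaction energy of 20.9 kcal/mol in electronic energy between the minima at the two ends of the path at ωB97M-V/def2-TZVP//B3LYP-D3(BJ)/def2-SVP in the gas phase.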